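The ketene `O=[C:7]=[CH:5]C(F)(F)F` has a trifluoromethyl group on its terminal carbon C5, and next to C5 stands the central carbon C7, which carries the ketene oxygen. The aldehyde `CC(C)[CH:3]=[O:1]` has an isopropyl group on C3, and C3 is double-bonded to O1.

Which bonds must change? The product `CC(C)[C@@H:3]1[O:1][C:7](=O)[C@H:5]1C(F)(F)F` is a lactone with a four-membered ring. Two bonds form, C5-C3 and C7-O1. C5-C7 drops to a single bond, and C3-O1 drops to a single bond.

What would one expect from these structures? The forecaster reasoned that C7 would be strongly electrophilic, and that the trifluoromethyl group would sharpen this. It reasoned that O1 would be the nucleophilic end of the aldehyde, and that the isopropyl group would help it slightly. The forecaster concluded that C7-O1 would change before C5-C3. The forecaster pictured a path that would run in two stages, with addition of O1 at C7 and then ring closure at C3. The transition state should then be central, with the second bond largely unformed and the first only partly made. The barrier should be eased by the trifluoromethyl group on the ketene, and the forecaster guessed a figure for it from the structures alone.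

Where do the atoms stand at the reactant end of the path? From here on the calculation speaks. Energies are given in electronic energy at B3LYP-D3(BJ)/def2-SVP in the gas phase, unless something else is named, and a barrier is counted from the complex of the two partners. By bond order is meant the Wiberg bond order in the IAO basis. The two gaps between the partners are what to look at: at 1% of the stretch of the path in which the bonds change the electronic energy at B3LYP-D3(BJ)/def2-SVP in the gas phase is 13.6 kcal/mol above the complex of the two partners, with C5-C3 at 2.69 Å (bond order 0.03), C7-O1 at 2.25 Å (0.08).

How high is the climb to the saddle point? The calculation finds a barrier of 26.3 kcal/mol in electronic energy above the complex of the two partners at B3LYP-D3(BJ)/def2-SVP in the gas phase. Right beside it stands a barrier of 26.8 kcal/mol in electronic energy above the complex of the two partners at ωB97M-V/def2-TZVP//B3LYP-D3(BJ)/def2-SVP in the gas phase. The blind forecast of 27.0 kcal/mol for the barrier in electronic energy above the complex of the two partners at B3LYP-D3(BJ)/def2-SVP in the gas phase lies 0.7 kcal/mol over the calculated value and counts as a hit.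

Where on the path does the transition state lie? In the calculation, the transition state lies at 39% of the stretch of the path in which the bonds change. The blind forecast that the transition state would be central holds: judged by how far the bond changes have come, the transition state is central.

Do the two new bonds change together or one after the other? Each of them has its own mark on the path. C7-O1 is half changed at 39% of the stretch of the path in which the bonds change, and C5-C3 is half changed at 49% of that stretch. As for the sequence, the blind forecast that C7-O1 would change before C5-C3 along the path has the numbers leaning its way: they put C7-O1 ahead, though not by enough on every measure for a firm call.

What does the molecule look like toward the product end? The same two contacts deserve a second look: at 75% of the stretch of the path in which the bonds change the electronic energy at B3LYP-D3(BJ)/def2-SVP in the gas phase is 10.7 kcal/mol above the complex of the two partners, with C5-C3 at 1.86 Å (bond order 0.82), C7-O1 at 1.41 Å (0.93).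

In how many stages does the path run? The blind forecast that the path would run in two stages does not hold: the path runs in one stage.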